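What the forecaster could see: the structures, the list of bonds that change, the level and the medium. What it could not see: any number from the calculation, so no length at the saddle point, no bond order and no energy.

The reaction as drawn: `O=[C:2]1[CH2:6][C@@:3](c2ccc(F)cc2)(C(F)(F)F)[O:4]1>>O=[C:2]=[CH2:6].Fc1ccc([C:3](C(F)(F)F)=[O:4])cc1`.

As drawn, from left to right, this step is a [2+2] cycloreversion of a beta-lactone to a ketene and a carbonyl compound.

The reactant is a four-membered ring. C2 carries the exocyclic oxygen as a carbonyl, C6 is a methylene, and O4 links C2 to C3. C3 bears a para-fluorophenyl group and the trifluoromethyl group. C6-C3 and O4-C2 break. C6-C2 rises to a double bond in the ketene, with C6 as its methylene end. C3-O4 rises to a double bond in the ketone, and C3 keeps both of its groups there.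

The forecaster reasoned that the aryl group on C3 could stabilise a developing positive charge there. That should favour cleavage of C6-C3. The trifluoromethyl group would oppose this by inductive withdrawal and would moderate the charge separation. The carbonyl at C2 should accept electron density from C6 as that carbon became an enolate-like terminus. The forecaster expected C6-C3 to be the more stretched bond at the transition state, and it expected O4-C2 to be only partly broken. With one bond largely gone and the other partly intact, the transition state should sit around the middle of the path. For the height, the forecaster reasoned that two sigma bonds would have to be cleaved with only partial compensation from the forming pi bonds. The ketone with its trifluoromethyl group would add no special stabilisation, and that cost should set the barrier.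

Now the calculation. The saddle point carries a single imaginary frequency of 513i cm-1, and the path has a single stage. Of the stretching of the two breaking bonds in the imaginary mode, O4-C2 makes up 70%.

Start with the carbon-carbon bond: the optimised structures have C6-C3 measuring 1.55 Å at the reactant end of the path and C6-C3 measuring 2.29 Å at the transition state. The forecast of 2.20 Å for C6-C3 was 0.09 Å too short, which counts as a hit.

For the other breaking bond, the same two structures have O4-C2 measuring 1.38 Å at the reactant end of the path and O4-C2 measuring 1.75 Å at the transition state. The forecast of 1.90 Å for O4-C2 was 0.15 Å too long, which counts as a hit.

Lengths alone leave open how far the bonding has changed, so bond orders come next. Bond orders are Wiberg bond orders in the IAO basis and charges are IAO charges, at B3LYP-D3(BJ)/def2-SVP. For the breaking pair, the saddle point has a bond order of 0.32 for C6-C3 at the transition state and a bond order of 0.46 for O4-C2. The remaining pair of changing bonds shows a bond order of 1.36 for C6-C2 and a bond order of 1.31 for C3-O4. C6-C3 has made 67% of its change in bond order, and O4-C2 has made 55% of its change in bond order. The two breaking bonds have made 61% of their change in bond order on average. Where does that leave the saddle point along the path? The blind forecast that the transition state would be central does not hold: the transition state is late.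

Energies go at the end of these notes. What follows is electronic energy at ωB97X-D/def2-TZVP on geometries from B3LYP-D3(BJ)/def2-SVP in the gas phase wherever nothing else is named, with each barrier counted from the minimum at the reactant end of the path. The overall balance of the step is a reaction energy of 26.6 kcal/mol in electronic energy between the minima at the two ends of the path at ωB97X-D/def2-TZVP//B3LYP-D3(BJ)/def2-SVP in the gas phase. Now the height of the saddle point itself. With the saddle point and the minima on both sides kept as optimised at B3LYP-D3(BJ)/def2-SVP, the barrier in electronic energy above the minimum at the reactant end of the path in the gas phase comes to 52.3 kcal/mol at B3LYP-D3(BJ)/def2-SVP, 52.1 kcal/mol at B3LYP/6-31G(d), 57.8 kcal/mol at M06-2X/def2-TZVP, 58.9 kcal/mol at ωB97M-V/def2-TZVP and 60.0 kcal/mol at ωB97X-D/def2-TZVP. The blind forecast of 49.0 kcal/mol for the barrier in electronic energy above the minimum at the reactant end of the path at ωB97X-D/def2-TZVP//B3LYP-D3(BJ)/def2-SVP in the gas phase was 11.0 kcal/mol too low.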